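Two bonds have to be made in `COC(=O)[N-:1][N+:2](C)=[CH2:9].CC[C:8]#[C:4]C>>CC[C:8]1=[C:4](C)[CH2:9][N:2](C)[N:1]1C(=O)OC`: C9-C4 and N1-C8. Nothing breaks outright, yet two further bonds change order: C9-N2 drops to a single bond, and C4-C8, a triple bond as drawn, drops to a double bond. Consider the two partners in turn. In `[CH2:9]=[N+:2](C)[N-:1]C(=O)OC` the atoms N1, N2 and C9 form a chain of three: N1 bears a formal negative charge and a methoxycarbonyl group, N2 bears a formal positive charge and a methyl group, and C9 is a methylene end doubly bonded to N2. N1 and C9 are the termini of that chain, and the two new bonds start there. The partner `C[C:4]#[C:8]CC` is an internal alkyne: C4 bears a methyl group and C8 bears an ethyl group, so the two ends of the triple bond differ. The reaction as drawn joins C9 to the methyl-bearing C4 and N1 to the ethyl-bearing C8, and this discussion concerns that pairing alone. The product `CC[C:8]1=[C:4](C)[CH2:9][N:2](C)[N:1]1C(=O)OC` has a five-membered ring. Going round it, the sequence is N1, N2, C9, C4, C8 and back to N1. N1 and N2 carry no formal charge there; N2 still bears its methyl group and N1 its methoxycarbonyl group, C9 is a ring methylene between N2 and C4, and the double bond C4-C8 carries the methyl group on C4 and the ethyl group on C8. Both new bonds belong to the same step, and the question that remains is how high its barrier stands.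

Each number in a solvent rests on single points at the gas-phase geometries, in electronic energy at B3LYP-D3(BJ)/def2-SVP, and is set against the gas phase; the barrier is counted from the complex of the two partners; up to 0.5 kcal/mol counts as about the same. For this step the calculation finds a barrier of 11.2 kcal/mol in the gas phase. In acetonitrile the conductor-like model raises the barrier by 2.8 kcal/mol and SMD raises it by 2.7 kcal/mol. In toluene the conductor-like model raises the barrier by 1.5 kcal/mol and SMD raises it by 0.9 kcal/mol. In the conductor-like model the barrier comes out 1.3 kcal/mol higher in acetonitrile than in toluene. The charges are IAO charges. The labelled atoms are N1, N2 and C9 of the chain and C4 and C8 of the alkyne; at them C9-C4 and N1-C8 form, C9-N2 drops to a single bond and C4-C8 drops to a double bond. At the transition state the labelled atoms bear 0.18 e less charge, signs aside, than at the reactant end of the path. Take 100 steps computed alike whose labelled atoms bear over 0.10 e less charge, signs aside, at the transition state: acetonitrile in the conductor-like model lowers the barrier in 31 of them, leaves it about the same in 36 and raises it in 33; this step is among the 33 with the higher barrier; in SMD acetonitrile raises this step's barrier.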